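The ring in which the bonds change has five reacting atoms at the saddle point of `C/[N:7]=[N+:3](\C)[N-:4]C.FC(F)[C:6]#[CH:2]>>C[N:7]1[N:3](C)[N:4](C)[C:6](C(F)F)=[CH:2]1`. The step drawn here, read from left to right, is a 1,3-dipolar cycloaddition of an azimine to an alkyne.

Which atoms make up that ring? They are N7, N3 and N4 from the azimine, with C2 and C6 from the alkyne.

What does the azimine bring? `C/[N:7]=[N+:3](\C)[N-:4]C` is an open chain of three nitrogens, and each of them bears one methyl group. N7 is joined to N3 by a double bond, and N3 is joined to N4 by a single bond. N3 carries the formal positive charge and N4 the formal negative charge.

What does the alkyne bring? In `[CH:2]#[C:6]C(F)F`, C2 and C6 share the triple bond. C2 is the terminal carbon and bears one hydrogen. C6 bears a difluoromethyl group, whose carbon holds two fluorines and one hydrogen.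

Which atom meets which? Two bonds form, and each joins an outer nitrogen of the chain to a carbon of the alkyne. N7-C2 is one new bond and N4-C6 is the other. The carbon with the hydrogen is thus joined to N7, and the carbon with the difluoromethyl group is joined to N4.

What becomes of the multiple bonds? N7-N3 drops to a single bond. C2-C6 drops to a double bond.

What is new in the product? `C[N:7]1[CH:2]=[C:6](C(F)F)[N:4](C)[N:3]1C` is a five-membered ring with three nitrogens in a row, and it carries no formal charge. Each ring nitrogen now has three single bonds, one of them to its methyl group. C2 and C6 share the ring's double bond, with the hydrogen on C2 and the difluoromethyl group on C6.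

In this class two molecules meet at the saddle point; level, geometries and harmonic frequencies: B3LYP-D3(BJ)/def2-SVP, gas phase; both barriers count from the separated molecules. Added here is the change in zero-point energy, the energy that a molecule's vibrations keep even at absolute zero. A correction of +0.8 kcal/mol leads from 15.9 kcal/mol in electronic energy to 16.7 kcal/mol with zero-point energy. 338 reactions of the class are counted: their median correction is +1.0 kcal/mol, and four of five run from +0.7 kcal/mol to +1.3 kcal/mol. Among these reactions a correction of +1.0 kcal/mol brought the electronic barrier to the one with zero-point energy, within a margin of 0.3 kcal/mol, in at least four cases in five. Here: 15.9 kcal/mol plus 1.0 kcal/mol makes 16.9 kcal/mol, against 16.7 kcal/mol computed: 0.2 kcal/mol apart, inside the margin.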